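Which bonds change in `CO[CH:2]=[C:3]=O.CC[C:1](C)=[C:7]=O>>CC[C@:1]1(C)[C:3](=O)[C@H:2](OC)[C:7]1=O`, and how high is the barrier of this step?

C2-C7 forms and C3-C1 forms, and in the same step C2-C3 drops to a single bond and C1-C7 drops to a single bond. The two reacting molecules are both ketenes. In `CO[CH:2]=[C:3]=O` the terminal carbon C2 carries a hydrogen and a methoxy group, and the central carbon C3 is double-bonded to C2 and to its oxygen. In `CC[C:1](C)=[C:7]=O` the terminal carbon C1 carries a methyl group and an ethyl group, and the central carbon C7 is double-bonded to C1 and to its oxygen.

Each new bond joins the central carbon of one ketene to the terminal carbon of the other: C7 is joined to C2, and C3 is joined to C1. Each ketene therefore gives up its carbon-carbon double bond and keeps its carbon-oxygen double bond. Following the atoms round `CC[C@:1]1(C)[C:3](=O)[C@H:2](OC)[C:7]1=O` gives C1, C3, C2, C7 and back to C1, so the ring has four atoms, all of them carbon. C3 and C7 are the two carbonyl carbons, and each is bonded to both C1 and C2. In the product C3 is not joined to C7, and C1 is not joined to C2.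

C1 ends with four carbon neighbours: C3, C7 and the attached carbons of the methyl and ethyl groups. C2 ends with its hydrogen, the oxygen of the methoxy group, C3 and C7. No hydrogen moves, and no atom bears a formal charge in any of the three structures. The drawing of the product marks a defined arrangement at C1 and at C2.

Each number in a solvent rests on single points at the gas-phase geometries, in electronic energy at B3LYP-D3(BJ)/def2-SVP, and is set against the gas phase; the barrier is counted from the complex of the two partners; up to 0.5 kcal/mol counts as about the same. The calculation finds a barrier of 20.5 kcal/mol in the gas phase. In the conductor-like model acetonitrile lowers the barrier by 4.9 kcal/mol and toluene lowers it by 2.7 kcal/mol. In SMD acetonitrile lowers the barrier by 4.7 kcal/mol and toluene lowers it by 2.1 kcal/mol. For toluene SMD leaves the barrier 0.6 kcal/mol above the conductor-like model's, the larger of the two gaps between the models. The charges are IAO charges. The labelled atoms are, as drawn, the ring carbons C1, C2, C3 and C7: at them C2-C7 and C3-C1 form, and C2-C3 and C1-C7 each drops to a single bond. The labelled atoms bear 0.22 e less charge, whatever its sign, at the transition state than at the reactant end of the path. In every 100 steps computed alike whose labelled atoms bear over 0.10 e less charge, signs aside, at the transition state, acetonitrile in the conductor-like model lowers the barrier in 31, raises it in 33 and leaves it about the same in 36: this step belongs to the 31 with the lower barrier; in SMD acetonitrile lowers this step's barrier.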